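`CC[N:3]=[N+:7]=[N-:2].COC(=O)C[C:9]#[C:6]C`

Five atoms make up the ring in which the bonds change: N3, N7 and N2 from the azide chain, C6 and C9 from the carbon-carbon triple bond. Everything I need to track sits on those five atoms. The reaction as drawn: `CC[N:3]=[N+:7]=[N-:2].COC(=O)C[C:9]#[C:6]C>>CC[n:3]1[n:7][n:2][c:9](CC(=O)OC)[c:6]1C`. As drawn, from left to right, this step is a 1,3-dipolar cycloaddition of an azide to an alkyne.

Reading the left side: `CC[N:3]=[N+:7]=[N-:2]` carries an ethyl group on N3, with N7 in the middle of the three-nitrogen chain and N2 at its free end. Formally N7 is positive and N2 negative. N3-N7 and N7-N2 are drawn as double bonds. In `C[C:6]#[C:9]CC(=O)OC`, C6-C9 is drawn as a triple bond, with a methyl group on C6 and, on C9, a methylene that leads to the methyl ester. The two carbons of the triple bond carry different groups, so the way the partners are paired matters for the drawing: N3 goes with C6, N2 goes with C9.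

On the right, `CC[n:3]1[n:7][n:2][c:9](CC(=O)OC)[c:6]1C` is a five-membered ring of three nitrogens and two carbons. Two bonds form, N3-C6 and N2-C9. N7 stays between N3 and N2. The ethyl group stays on N3, the methyl group on C6, and the ester arm on C9, so the ethyl and methyl groups end up on neighbouring ring atoms.

Conventions before any numbers: unless something else is named, an energy here is an electronic energy at B3LYP-D3(BJ)/def2-SVP in the gas phase, and a barrier is counted from the complex of the two partners. Also, the bond orders are of Wiberg's kind, in the IAO basis and the charges are IAO charges. The path runs in one stage.

Two gaps to watch along the way: N3 to C6 and N2 to C9. In the calculation, once 3% of the stretch of the path in which the bonds change lies behind, the electronic energy at B3LYP-D3(BJ)/def2-SVP in the gas phase has come to 15.3 kcal/mol above the complex of the two partners; N3-C6 measures 2.48 Å (bond order 0.08), N2-C9 measures 2.50 Å (0.08).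

How high is the barrier? The calculation puts it at a barrier of 19.9 kcal/mol in electronic energy above the complex of the two partners at B3LYP-D3(BJ)/def2-SVP in the gas phase. Beside it stands a barrier of 23.8 kcal/mol in electronic energy above the complex of the two partners at ωB97M-V/def2-TZVP//B3LYP-D3(BJ)/def2-SVP in the gas phase.

Where does the transition state lie? 28% of the stretch of the path in which the bonds change lies before the transition state. How early or late is it? Early or late is judged here by the bond orders: on average the two forming bonds have come 20% of their way at the transition state (early under 40%, late over 60%), which makes it early; the place on the way, in per cent of the stretch, is a second measure.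

The atoms to read at that saddle point are again N3, C6, N2 and C9. On the computed path, once 28% of the stretch of the path in which the bonds change lies behind, the electronic energy at B3LYP-D3(BJ)/def2-SVP in the gas phase has come to 19.9 kcal/mol above the complex of the two partners; N3-C6 measures 2.24 Å (bond order 0.25), N2-C9 measures 2.19 Å (0.28).

By the calculation, from the point at 28% of that stretch the energy has 89.9 kcal/mol yet to fall to the minimum at the product end of the path. The step carries a reaction energy of -70.0 kcal/mol in electronic energy between the minima at the two ends of the path at B3LYP-D3(BJ)/def2-SVP in the gas phase.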